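`CC(C)(C)C1([S@@H+:2][SiH2-:4])CC1>>CC(C)(C)C1([S:2][SiH3:4])CC1`

`COc1ccc(C2([S@H+:2][SiH2-:4])CC2)cc1>>COc1ccc(C2([S:2][SiH3:4])CC2)cc1`

Each of the two reactions drawn here, read from left to right, is a shift of a hydrogen from sulfur to silicon in the Lewis adduct of a silylene with a single thiol molecule, the second half of the insertion into the S-H bond, computed in the gas phase.

The tert-butyl member and the 4-methoxyphenyl member share one reacting core. In each reactant, a three-membered cyclopropane ring carries sulfur S2 on one of its ring carbons; S2 also bears the hydrogen H2 and the silicon Si4, and Si4 bears two other hydrogens. As drawn, S2 has a formal positive charge and Si4 a formal negative charge. In both reactions, the Si4-H2 bond forms and the S2-H2 bond breaks. The ring carbon attached to S2 is not itself one of the reacting atoms, and neither are the two methylene carbons of the cyclopropane ring. The one group that differs stands on that sulfur-bearing ring carbon, next to S2: a tert-butyl group in the tert-butyl member and a 4-methoxyphenyl group in the 4-methoxyphenyl member, the latter attached through the benzene ring carbon para to its methoxy group. Each product carries no formal charge: S2 links the cyclopropane ring carbon to Si4, and Si4 bears three hydrogens, the former H2 among them.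

At 1.0 kcal/mol or less a gap counts as too close to call; a barrier means, for both members, the height above the reactant at its lowest located minimum; electronic energy and the gas phase apply to every barrier here; each structure is the one optimised at B3LYP-D3(BJ)/def2-SVP, whatever the level of its energy. For the tert-butyl member the barrier at B3LYP/def2-SVP is 17.2 kcal/mol, for the 4-methoxyphenyl member it is 15.0 kcal/mol; the 4-methoxyphenyl member's is the lower by 2.2 kcal/mol. At B3LYP-D3(BJ)/def2-SVP the calculation gives 17.5 kcal/mol for the tert-butyl member and 15.9 kcal/mol for the 4-methoxyphenyl member: the two lie 1.6 kcal/mol apart, and the 4-methoxyphenyl member has the lower barrier. Between B3LYP/def2-SVP and B3LYP-D3(BJ)/def2-SVP the two barriers move by +0.3 kcal/mol (the tert-butyl member) and +0.9 kcal/mol (the 4-methoxyphenyl member); with its sign, as the 4-methoxyphenyl member's barrier less the tert-butyl member's, the gap reads -2.2 kcal/mol and then -1.6 kcal/mol: a move of 0.6 kcal/mol. With 157 pairs of 136 reactions of this class counted, by size, the median move is 0.8 kcal/mol for a barrier and 0.8 kcal/mol for a gap, and eight gaps of ten move by 2.2 kcal/mol or less; of the 72 pairs whose gap is called at B3LYP/def2-SVP, the order at B3LYP-D3(BJ)/def2-SVP is the same in 31, the reverse in 7 and too close to call in 34; this pair is among those counted. Should a further pair of this class come up, take the gap at B3LYP/def2-SVP as the estimate of the gap at B3LYP-D3(BJ)/def2-SVP, usually to within 2.2 kcal/mol; the barriers themselves move no further in this class: 0.8 kcal/mol in the median against 0.8 kcal/mol; how true either level is lies outside these numbers. Worked on this pair: a move of 0.6 kcal/mol, within the allowance of 2.2 kcal/mol; and the order stands: the lower barrier is the 4-methoxyphenyl member's at B3LYP/def2-SVP and at B3LYP-D3(BJ)/def2-SVP.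

How often such an estimate holds was counted on some computed cases of the class; for further cases it may hold less often.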